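Five reacting atoms form the ring at the transition state of this step: `N#Cc1cccc([N:3]=[N+:9]=[N-:1])c1.C[C:6](CC#N)=[CH2:5]>>C[C@:6]1(CC#N)[N:3](c2cccc(C#N)c2)[N:9]=[N:1][CH2:5]1`. Three of them, N3, N9 and N1, are the azide chain of `N#Cc1cccc([N:3]=[N+:9]=[N-:1])c1`, with the aryl ring on N3. The other two, C5 and C6, are the alkene carbons of `[CH2:5]=[C:6](C)CC#N`: C5 is the methylene end, and C6 carries the methyl group and the cyanomethyl arm. N3-C6 forms and N1-C5 forms, C6-C5 drops to a single bond, and N3-N9 drops to a single bond.

The step drawn here, read from left to right, is a 1,3-dipolar cycloaddition of an azide to an alkene.

Before I quote a barrier for this step, I want to know which level it came from. The saddle point and the minima on both sides were optimised at B3LYP-D3(BJ)/def2-SVP, and every other level here is a single point on those geometries. What barrier does each level give for this one saddle point? What reaction energy does each give? And how far from the geometry's own level does each barrier land?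

What follows is electronic energy at B3LYP-D3(BJ)/def2-SVP in the gas phase, with each barrier counted from the separated molecules, wherever nothing else is named. The calculation starts from a barrier that comes to 11.8 kcal/mol above the separated molecules, in electronic energy at B3LYP-D3(BJ)/def2-SVP in the gas phase. Keeping that functional and changing the basis set gives a barrier that comes to 9.7 kcal/mol above the separated molecules, in electronic energy at B3LYP-D3(BJ)/6-31G(d)//B3LYP-D3(BJ)/def2-SVP in the gas phase. Keeping the basis set of the geometry and changing the functional gives a barrier that comes to 16.1 kcal/mol above the separated molecules, in electronic energy at ωB97X-D/def2-SVP//B3LYP-D3(BJ)/def2-SVP in the gas phase. The two remaining levels share one basis set. The first of them gives a barrier that comes to 15.5 kcal/mol above the separated molecules, in electronic energy at PBE0-D3(BJ)/def2-TZVP//B3LYP-D3(BJ)/def2-SVP in the gas phase. The second gives a barrier that comes to 18.5 kcal/mol above the separated molecules, in electronic energy at ωB97M-V/def2-TZVP//B3LYP-D3(BJ)/def2-SVP in the gas phase.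

Now the two sides of the step against each other, in the same order of levels. We begin with a reaction energy that comes to -25.7 kcal/mol between the separate, relaxed molecules of the two sides, in electronic energy at B3LYP-D3(BJ)/def2-SVP in the gas phase. Then comes a reaction energy that comes to -27.8 kcal/mol between the separate, relaxed molecules of the two sides, in electronic energy at B3LYP-D3(BJ)/6-31G(d)//B3LYP-D3(BJ)/def2-SVP in the gas phase. Next stands a reaction energy that comes to -32.7 kcal/mol between the separate, relaxed molecules of the two sides, in electronic energy at ωB97X-D/def2-SVP//B3LYP-D3(BJ)/def2-SVP in the gas phase. After that I read a reaction energy that comes to -28.1 kcal/mol between the separate, relaxed molecules of the two sides, in electronic energy at PBE0-D3(BJ)/def2-TZVP//B3LYP-D3(BJ)/def2-SVP in the gas phase. The last entry is a reaction energy that comes to -28.4 kcal/mol between the separate, relaxed molecules of the two sides, in electronic energy at ωB97M-V/def2-TZVP//B3LYP-D3(BJ)/def2-SVP in the gas phase.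

Back to the barriers, level by level, for the gap to the geometry's own number. Starting with the change of basis set, with B3LYP-D3(BJ)/def2-SVP as the reference, B3LYP-D3(BJ)/6-31G(d)//B3LYP-D3(BJ)/def2-SVP gives a barrier, counted from the separated molecules, that is 2.1 kcal/mol lower, in electronic energy in the gas phase. For the change of functional, with B3LYP-D3(BJ)/def2-SVP as the reference, ωB97X-D/def2-SVP//B3LYP-D3(BJ)/def2-SVP gives a barrier, counted from the separated molecules, that is 4.3 kcal/mol higher, in electronic energy in the gas phase. Turning to the pair that share a basis set, with B3LYP-D3(BJ)/def2-SVP as the reference, PBE0-D3(BJ)/def2-TZVP//B3LYP-D3(BJ)/def2-SVP gives a barrier, counted from the separated molecules, that is 3.7 kcal/mol higher, in electronic energy in the gas phase. And for the second of that pair, with B3LYP-D3(BJ)/def2-SVP as the reference, ωB97M-V/def2-TZVP//B3LYP-D3(BJ)/def2-SVP gives a barrier, counted from the separated molecules, that is 6.7 kcal/mol higher, in electronic energy in the gas phase.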